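`O=[CH:2][O:6][C:7](=O)[CH:3]=O`

Four atoms, C2, O6, C7 and C3, make up the ring of reacting atoms at the saddle point of this step: `O=[CH:2][O:6][C:7](=O)[CH:3]=O>>O=[C:7]=[O:6].O=[CH:2][CH:3]=O`. The class of this step gathers steps that start from one molecule, drawn from two public data sets and recomputed at one level, in each of which, as here, a carbon-carbon bond forms, a carbon-carbon bond breaks, a carbon-oxygen bond breaks and a carbon-oxygen single bond becomes a double bond. In the steps of one class the same bonds change and the same ones share an atom; the members have at most 10 non-hydrogen atoms. The reactant is a mixed anhydride of seven non-hydrogen atoms, in which O6 bridges two carbonyl carbons. C2 is a formyl carbon: it bears one hydrogen and one doubly bonded oxygen, and it is single-bonded to O6. C7 bears a doubly bonded oxygen and two single bonds, one to O6 and one to C3. C3 is an aldehyde carbon, with one hydrogen and one doubly bonded oxygen of its own. As drawn, the molecule is an open chain, with C2 and C3 at the two ends of the sequence C2, O6, C7, C3 and no bond between them. In the step, C2-C3 forms, C7-C3 breaks and C2-O6 breaks, while C7-O6 rises to a double bond. The step yields two molecules. One is carbon dioxide, in which C7 bears two double bonds to oxygen. The other is glyoxal, where the new C2-C3 bond joins two carbons that each bear one hydrogen and one doubly bonded oxygen. Both barriers count from the minimum at the reactant end of the path, at B3LYP-D3(BJ)/def2-SVP in the gas phase, with geometries and harmonic frequencies of that level; in this class one molecule passes through the saddle point. A barrier with zero-point energy is the electronic barrier plus the change in the energy that vibrations retain at absolute zero. With zero-point energy the barrier of this step reads 57.0 kcal/mol, in electronic energy 59.4 kcal/mol: they differ by the correction, -2.4 kcal/mol. -3.2 kcal/mol is the median correction over 101 of the class's steps, and -4.4 kcal/mol to -2.2 kcal/mol holds four in five of them; the step told here lies inside that range. With 3.2 kcal/mol taken off, the electronic barrier met the barrier with zero-point energy within 1.2 kcal/mol in at least four of five counted steps; the same serves for a further step of the class. Checked on this step itself: 56.2 kcal/mol from the rule, 57.0 kcal/mol from the calculation, a distance of 0.8 kcal/mol, inside the margin.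

How often such an estimate holds was counted on some computed cases of the class; for further cases it may hold less often.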